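How high is the barrier of this step, when I keep seeing several numbers for one saddle point?

Let us take it patiently and start from the drawing: `CO[C:4](=[CH2:5])/[CH:1]=[CH:9]/OC.CC(=O)[C:3]#[CH:7]>>CO[C:4]1=[CH:1][C@@H:9](OC)[C:3](C(C)=O)=[CH:7][CH2:5]1`. In `[CH2:5]=[C:4](/[CH:1]=[CH:9]/OC)OC`, a methoxy group sits on C4 and a second one on C9, while C5 is a methylene end and C1 carries only a hydrogen. In `[CH:7]#[C:3]C(C)=O`, an acetyl group sits on C3 and C7 carries a hydrogen. Two bonds form, C5-C7 and C9-C3, and a ring of six atoms closes. C4-C1 rises to a double bond, while C5-C4 and C1-C9 each drop to a single bond and C3-C7 drops from a triple to a double bond.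

As drawn, from left to right, this step is a Diels-Alder reaction with an alkyne as the dienophile.

Turning an acyl group about its bond to the alkyne carbon can give more than one saddle point, and only one of them is given here, so its barrier is not shown to be the lowest; in a check of twelve reactions of ester and ketone alkynes (b3lyp-d3bj with def2-svp, three starts each, one group turned) two or three were found, the next about as high as the lowest on ten.

From these structures alone, the forecaster reasoned that both methoxy groups would push electron density toward C5. It reasoned that the acetyl group would pull density away from C7. The forecaster thought this polarised pairing would bring the barrier well below that of an unactivated diene with an alkyne. It also reasoned that an alkyne would react less readily than a comparable alkene. It assumed that the diene would pay a small price to reach its folded shape. The forecaster reasoned that trading two pi bonds for two new sigma bonds would release much energy. It expected lost conjugation in the diene to give some of that back. It expected conjugation of the new double bond with the ketone to recover part of the loss.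

Now we can turn to the numbers. For what comes next, unless the sentence names something else, read every energy as electronic energy at ωB97M-V/def2-TZVP on geometries from B3LYP-D3(BJ)/def2-SVP in the gas phase and every barrier as measured from the separated molecules. The calculation places the saddle point at a 15.9 kcal/mol barrier in electronic energy above the separated molecules at ωB97M-V/def2-TZVP//B3LYP-D3(BJ)/def2-SVP in the gas phase.

The blind forecast of 16.0 kcal/mol for the barrier in electronic energy above the separated molecules at ωB97M-V/def2-TZVP//B3LYP-D3(BJ)/def2-SVP in the gas phase turned out 0.1 kcal/mol too high, which counts as a hit.

That is our starting point, and now we change the kind of energy. Zero-point energy is the vibrational energy that a molecule keeps even in its lowest vibrational state. With that term included, the step has a 17.2 kcal/mol barrier in electronic energy with zero-point energy above the separated molecules at ωB97M-V/def2-TZVP//B3LYP-D3(BJ)/def2-SVP in the gas phase. Next comes a 16.6 kcal/mol barrier in enthalpy above the separated molecules at ωB97M-V/def2-TZVP//B3LYP-D3(BJ)/def2-SVP in the gas phase. Going from electronic energy to enthalpy at B3LYP-D3(BJ)/def2-SVP in the gas phase moves the barrier, counted from the separated molecules, by 0.7 kcal/mol: the two values count as about the same.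

Free energy is the next kind on our way, and here the step has a 30.4 kcal/mol barrier in free energy (harmonic, 1 atm) above the separated molecules at ωB97M-V/def2-TZVP//B3LYP-D3(BJ)/def2-SVP in the gas phase. Going from electronic energy to free energy (harmonic, 1 atm) at B3LYP-D3(BJ)/def2-SVP in the gas phase raises the barrier, counted from the separated molecules, by 14.5 kcal/mol. A different treatment of the low modes gives a 30.9 kcal/mol barrier in free energy (low modes after Grimme, 1 atm) above the separated molecules at ωB97M-V/def2-TZVP//B3LYP-D3(BJ)/def2-SVP in the gas phase. A change of standard state gives a 28.5 kcal/mol barrier in free energy (harmonic, 1 M) above the separated molecules at ωB97M-V/def2-TZVP//B3LYP-D3(BJ)/def2-SVP in the gas phase. With both changes made, the step has a 29.0 kcal/mol barrier in free energy (low modes after Grimme, 1 M) above the separated molecules at ωB97M-V/def2-TZVP//B3LYP-D3(BJ)/def2-SVP in the gas phase.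

Now keep the geometries as they are and change the level of theory instead. The barrier in electronic energy above the separated molecules in the gas phase, always with the saddle point and the minima on both sides as optimised at B3LYP-D3(BJ)/def2-SVP, comes to 7.0 kcal/mol at B3LYP-D3(BJ)/def2-SVP, 10.3 kcal/mol at B3LYP-D3(BJ)/def2-TZVP, 5.9 kcal/mol at PBE0-D3(BJ)/def2-SVP, 8.4 kcal/mol at PBE0-D3(BJ)/def2-TZVP and 15.9 kcal/mol at ωB97M-V/def2-TZVP. Set against the level of the geometries, the next three levels in that list each give a shift of their own. For the first, from B3LYP-D3(BJ)/def2-SVP to B3LYP-D3(BJ)/def2-TZVP//B3LYP-D3(BJ)/def2-SVP the barrier, counted from the separated molecules, rises by 3.3 kcal/mol; both barriers are in electronic energy in the gas phase. For the second, from B3LYP-D3(BJ)/def2-SVP to PBE0-D3(BJ)/def2-SVP//B3LYP-D3(BJ)/def2-SVP the barrier, counted from the separated molecules, falls by 1.1 kcal/mol; both barriers are in electronic energy in the gas phase. For the third, from B3LYP-D3(BJ)/def2-SVP to PBE0-D3(BJ)/def2-TZVP//B3LYP-D3(BJ)/def2-SVP the barrier, counted from the separated molecules, rises by 1.4 kcal/mol; both barriers are in electronic energy in the gas phase.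

Last, let us see where the step leads. The path ends with a -56.4 kcal/mol reaction energy in electronic energy between the minima at the two ends of the path at B3LYP-D3(BJ)/def2-SVP in the gas phase. The path also carries a -55.5 kcal/mol reaction energy in electronic energy between the minima at the two ends of the path at ωB97M-V/def2-TZVP//B3LYP-D3(BJ)/def2-SVP in the gas phase. The two sides show a -62.9 kcal/mol reaction energy in electronic energy between the separate, relaxed molecules of the two sides at ωB97M-V/def2-TZVP//B3LYP-D3(BJ)/def2-SVP in the gas phase.

The blind forecast of -42.0 kcal/mol for the reaction energy in electronic energy between the separate, relaxed molecules of the two sides at ωB97M-V/def2-TZVP//B3LYP-D3(BJ)/def2-SVP in the gas phase turned out 20.9 kcal/mol too high.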